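The forecaster had the drawn structures, the list of bonds that change, and the method; it had no geometry and no energy. The reactant is `C[C:8]1(C)[CH:4](O)[NH:2][CH2:9][CH2:1]1`, a saturated ring of five atoms: C8, C4, N2, C9 and C1. C8 bears two methyl groups, and C4 bears a hydroxyl group. On the product side stand two molecules, `O[CH-:4][NH+:2]=[CH2:9]` and `C[C:8](C)=[CH2:1]`. Between the two pictures C8-C4 breaks and C1-C9 breaks. In the drawing C8-C1 rises to a double bond, and C9-N2 rises to a double bond as well. The three-atom product is drawn with a negative formal charge on C4 and a positive one on N2.

The forecaster reasoned that the step is the reverse of a cycloaddition between an alkene and a three-atom dipole. It thought that trading a stable ring with two ordinary carbon-carbon single bonds for an alkene and a high-energy dipole should cost a great deal of energy. Because the products should lie above the reactant, the forecaster expected a late transition state, with both breaking bonds long. The forecaster argued that the two methyl groups on C8 would make C8-C4 the weaker bond, so it expected C8-C4 to be stretched further than C1-C9. For the barrier, the forecaster assumed that the cost of the reaction would have to be paid before the saddle point is reached, and it guessed the height from that.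

Now to the result of the calculation, geometry first. The saddle point, in which the reacting atoms form a ring of five, shows 2.47 Å for C8-C4 and 2.54 Å for C1-C9 at the transition state. Set side by side, C1-C9 at the transition state, 2.54 Å, is longer than C8-C4, 2.47 Å. On these lengths, the forecast that C8-C4 would be stretched further does not hold.

A word on definitions comes next: charges are IAO charges and bond orders are Wiberg bond orders in the IAO basis, at B3LYP-D3(BJ)/def2-SVP on the data set's geometries. On how far each breaking bond has changed: C8-C4 has made 77% of its change in bond order at the transition state, and C1-C9 has made 75% of its change in bond order. The calculation also gives a synchronicity of 0.98 at the transition state. The bond that becomes the alkene appears as C8-C1 with a bond order of 1.66 at the transition state, and in the three-atom fragment the calculation gives C4-N2 with a bond order of 1.30 and C9-N2 with a bond order of 1.31.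

The question of height needs a convention: unless something else is named, an energy here is an electronic energy at B3LYP-D3/TZVP in the gas phase, and a barrier is counted from the reactant as the data set optimised it on its own. The saddle point and the energies, at B3LYP-D3/TZVP, come from the RGD1 data set, which assigned the saddle point to this reaction with a trained classifier and reports no path followed from it at a DFT level; ours, on the data set's geometries, are the bond orders and charges, at B3LYP-D3(BJ)/def2-SVP. For the forward direction the calculation gives a barrier of 69.0 kcal/mol in electronic energy at B3LYP-D3/TZVP in the gas phase (above the reactant as the data set optimised it on its own). For the balance between the two sides it gives a reaction energy of 64.9 kcal/mol in electronic energy at B3LYP-D3/TZVP in the gas phase (between the molecules of the two sides, each as the data set optimised it on its own). For the way back, from the alkene and the three-atom fragment to the ring, it gives a 4.0 kcal/mol reverse barrier in electronic energy at B3LYP-D3/TZVP in the gas phase (above the separate products, each as the data set optimised it on its own).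

That leaves the verdicts, item by item. On the look of the saddle point: the blind forecast that the transition state would be late holds: the transition state is late. On the bond next to the two methyl groups: the blind forecast of 2.35 Å for C8-C4 at the transition state was 0.12 Å too short, which counts as a hit. On the other breaking bond: the forecast of 2.15 Å for C1-C9 was 0.39 Å too short. On the height: the blind forecast of 52.0 kcal/mol for the barrier in electronic energy at B3LYP-D3/TZVP in the gas phase (above the reactant as the data set optimised it on its own) was 17.0 kcal/mol too low.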